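`O=[C:3]=[CH:6]F.COC(=O)[CH:5]=[O:9]>>COC(=O)[C@@H:5]1[C@@H:6](F)[C:3](=O)[O:9]1`

`O=[C:3]=[CH:6]F.C[CH:5]=[O:9]>>C[C@@H:5]1[C@@H:6](F)[C:3](=O)[O:9]1`

Each of the two reactions drawn here, read from left to right, is a [2+2] cycloaddition of a ketene with a carbonyl compound to a beta-lactone.

The single change between the two structures lies on C5: the methoxycarbonyl member carries an ester group there, its carbonyl carbon bonded directly to C5 and bearing a methoxy oxygen, and the methyl member carries a methyl group. In each member, C5 also bears one hydrogen and is double-bonded to O9, which makes this reactant an aldehyde. The ketene is the same molecule in both members: C6 bears one fluorine and one hydrogen and is double-bonded to C3, and C3 is also double-bonded to an oxygen. Two bonds form in both reactions: C6-C5 joins the two carbons, and C3-O9 joins the ketene carbon C3 to the aldehyde oxygen. C6-C3 drops to a single bond, and C5-O9 drops to a single bond. The varied group stands directly on C5, an atom of the new bond C6-C5. Each product contains a four-membered ring. That ring runs from C5 through C6, C3 and O9 back to C5, with the fluorine on C6, a carbonyl oxygen on C3, and the ester group or the methyl group on C5.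

Either member's barrier starts from the separated molecules; two barriers that lie 1.0 kcal/mol or less apart count as too close to call; the level B3LYP-D3(BJ)/def2-SVP and the gas phase hold for every barrier here; each structure is optimised at B3LYP-D3(BJ)/def2-SVP, and the harmonic frequencies are computed on it at the same level; the zero-point-corrected energy is the electronic energy plus the zero-point energy of the harmonic vibrations.

For the methoxycarbonyl member the barrier in electronic energy is 6.1 kcal/mol, for the methyl member it is 7.6 kcal/mol; the gap is 1.5 kcal/mol, and the lower barrier is the methoxycarbonyl member's.

In the zero-point-corrected energy one finds a barrier of 7.8 kcal/mol for the methoxycarbonyl member and of 9.5 kcal/mol for the methyl member; the methoxycarbonyl member's is the lower by 1.7 kcal/mol.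

Between electronic energy and the zero-point-corrected energy the two barriers move by +1.7 kcal/mol (the methoxycarbonyl member) and +1.9 kcal/mol (the methyl member); the gap between the two, counted as the methyl member's barrier less the methoxycarbonyl member's, changes from +1.5 kcal/mol to +1.7 kcal/mol, by 0.2 kcal/mol.

With 461 pairs of 357 reactions of this class counted, a barrier's move has a median size of 1.6 kcal/mol, a gap's move one of 0.1 kcal/mol, and eight of ten gaps move by no more than 0.3 kcal/mol; where the gap is called in electronic energy, in 338 pairs, the order holds in the zero-point-corrected energy in 333, turns in none and is too close to call in 5; this pair is one of those counted.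

For a further pair of this class, the estimate of the gap in the zero-point-corrected energy is the gap in electronic energy, to within 0.3 kcal/mol in eight cases of ten; against a gap's 0.1 kcal/mol, a barrier's own median move is 1.6 kcal/mol: twice as much or more; these numbers leave aside how near the harmonic treatment comes to the truth.

Worked on this pair: a move of 0.2 kcal/mol, within the 0.3 kcal/mol that eight of ten keep; the pair's order holds: the methoxycarbonyl member has the lower barrier in electronic energy and in the zero-point-corrected energy.

How often such an estimate holds was counted on some computed cases of the class; for further cases it may hold less often.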